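I read the drawing first. In `C1CC1[N+:1](=[CH2:5])[O-:2]`, N1 bears a cyclopropyl group and the methylene carbon C5, and O2 sits on N1 with the negative charge. In `Clc1cccc([C:3]#[CH:4])c1`, C4 is the terminal alkyne carbon and C3 bears the aryl ring, with chlorine meta to the alkyne. The whole step is `C1CC1[N+:1](=[CH2:5])[O-:2].Clc1cccc([C:3]#[CH:4])c1>>Clc1cccc([C:3]2=[CH:4][CH2:5][N:1](C3CC3)[O:2]2)c1`. As drawn, from left to right, this step is a 1,3-dipolar cycloaddition of a nitrone to an alkyne. I count the changes now. C5-C4 forms and O2-C3 forms. C5-N1 drops to a single bond, and C3-C4 drops from a triple to a double bond. The drawn product has a five-membered ring made of C3, C4, C5, N1 and O2.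

What height should I look for? From the structures one would expect an alkyne to be a harder partner than an alkene. The forecaster reasoned that the meta chlorine would make the alkyne a slightly better acceptor. The forecaster judged that this activation would be weak. The barrier was guessed from these points. Then the energy of the whole step. The forecaster reasoned that two pi bonds would give way to two sigma bonds. It expected a strongly exothermic step with a ring double bond conjugated to the aryl group. It mistakenly thought the weak nitrogen-oxygen bond would keep the energy release below that of alkene additions, but a nitrone's alkene adducts have that bond too, and additions to alkynes generally release more energy.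

Now I need a number. Unless something else is named, an energy here is an electronic energy at ωB97M-V/def2-TZVP on geometries from B3LYP-D3(BJ)/def2-SVP in the gas phase and a barrier is counted from the separated molecules. The calculation gives a barrier of 12.6 kcal/mol above the separated molecules, in electronic energy at ωB97M-V/def2-TZVP//B3LYP-D3(BJ)/def2-SVP in the gas phase. The blind forecast of 14.5 kcal/mol for the barrier in electronic energy above the separated molecules at ωB97M-V/def2-TZVP//B3LYP-D3(BJ)/def2-SVP in the gas phase was 1.9 kcal/mol too high, which counts as a hit.

Next I ask where the count starts. The complex of the two partners is a second zero. Counting from there, I get a barrier of 17.8 kcal/mol above the complex of the two partners, in electronic energy at ωB97M-V/def2-TZVP//B3LYP-D3(BJ)/def2-SVP in the gas phase. I check the two zeros at the level of the geometries. Counted from the complex of the two partners the barrier in electronic energy at B3LYP-D3(BJ)/def2-SVP in the gas phase is 7.2 kcal/mol higher than counted from the separated molecules. The depth of the complex is no sharp number here: in a double-zeta basis close partners borrow each other's basis functions, and that lowers both the complex and the transition state by a few kcal/mol against the separated molecules.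

Now I keep the structures fixed and change the method. One set of structures, the saddle point and the minima on both sides as optimised at B3LYP-D3(BJ)/def2-SVP, gives a barrier in electronic energy above the separated molecules in the gas phase of 6.7 kcal/mol at B3LYP-D3(BJ)/def2-SVP, 10.8 kcal/mol at B3LYP-D3(BJ)/def2-TZVP, 8.8 kcal/mol at PBE0-D3(BJ)/def2-TZVP, 12.3 kcal/mol at ωB97X-D/6-311+G(d,p) and 12.6 kcal/mol at ωB97M-V/def2-TZVP. I take the shifts one at a time. From B3LYP-D3(BJ)/def2-SVP to B3LYP-D3(BJ)/def2-TZVP//B3LYP-D3(BJ)/def2-SVP the barrier, counted from the separated molecules, rises by 4.1 kcal/mol; both barriers are in electronic energy in the gas phase. Next, from B3LYP-D3(BJ)/def2-SVP to PBE0-D3(BJ)/def2-TZVP//B3LYP-D3(BJ)/def2-SVP the barrier, counted from the separated molecules, rises by 2.1 kcal/mol; both barriers are in electronic energy in the gas phase. Then, from B3LYP-D3(BJ)/def2-SVP to ωB97X-D/6-311+G(d,p)//B3LYP-D3(BJ)/def2-SVP the barrier, counted from the separated molecules, rises by 5.6 kcal/mol; both barriers are in electronic energy in the gas phase.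

The medium comes last. At B3LYP-D3(BJ)/def2-SVP, in electronic energy, a conductor-like polarizable continuum model of acetonitrile in place of the gas phase raises the barrier, counted from the separated molecules, by 2.2 kcal/mol. Next, at B3LYP-D3(BJ)/def2-SVP, in electronic energy, the SMD (solvation model based on density) continuum model of acetonitrile in place of the gas phase raises the barrier, counted from the separated molecules, by 1.4 kcal/mol. I turn to the other solvent. At B3LYP-D3(BJ)/def2-SVP, in electronic energy, a conductor-like polarizable continuum model of toluene in place of the gas phase raises the barrier, counted from the separated molecules, by 1.2 kcal/mol. Then, at B3LYP-D3(BJ)/def2-SVP, in electronic energy, the SMD (solvation model based on density) continuum model of toluene in place of the gas phase raises the barrier, counted from the separated molecules, by 1.2 kcal/mol.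

Where does the step lead? The step shows a -52.6 kcal/mol reaction energy between the separate, relaxed molecules of the two sides, in electronic energy at ωB97M-V/def2-TZVP//B3LYP-D3(BJ)/def2-SVP in the gas phase. The blind forecast of -42.0 kcal/mol for the reaction energy in electronic energy between the separate, relaxed molecules of the two sides at ωB97M-V/def2-TZVP//B3LYP-D3(BJ)/def2-SVP in the gas phase was 10.6 kcal/mol too high. The path has a -44.2 kcal/mol reaction energy between the minima at the two ends of the path, in electronic energy at ωB97M-V/def2-TZVP//B3LYP-D3(BJ)/def2-SVP in the gas phase. The optimised ends give a -41.3 kcal/mol reaction energy between the minima at the two ends of the path, in electronic energy at B3LYP-D3(BJ)/def2-SVP in the gas phase.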